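How high is the barrier of the step `COc1ccc([C:5]([CH2:2][O:6][CH:9]=[CH2:3])=[CH2:7])cc1>>COc1ccc([C:5](=[CH2:2])[CH2:7][CH2:3][CH:9]=[O:6])cc1` at each of four levels of theory, and by how much do the other levels differ from the level of the geometry?

C3-C7 has to be made and O6-C2 has to be broken. C3 is the methylene end of the vinyl group on O6, and C7 is the methylene end of the alkene on C5, which also bears the methoxy-substituted benzene ring. O6 is joined through C2 to C5, so the chain C3, C9, O6, C2, C5, C7 runs from one end of the new bond to the other. Reading the product, C9-O6 rises to a double bond, the aldehyde group of the product. C2-C5 rises to a double bond as well, while C3-C9 and C5-C7 each drop to a single bond. The step drawn here, read from left to right, is a Claisen-type [3,3]-sigmatropic rearrangement of an allyl vinyl or allyl aryl ether, sulfide or amine.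

At the saddle point these six reacting atoms form a ring in the boat shape: they lie roughly as in the boat form of cyclohexane, not as in its chair form. The saddle point and the minima on both sides were optimised at B3LYP-D3(BJ)/def2-SVP in the gas phase; each of the other three levels is a single point on those structures. Three things are open. How high is the barrier at each level? What reaction energy does each level give? And by how much does each single point shift the barrier against the geometry's own level?

What follows is electronic energy at B3LYP-D3(BJ)/def2-SVP in the gas phase, with each barrier counted from the reactant at its lowest located minimum, wherever nothing else is named. The step faces a 29.5 kcal/mol barrier above the reactant at its lowest located minimum, in electronic energy at B3LYP-D3(BJ)/def2-SVP in the gas phase. The first single point gives a 30.3 kcal/mol barrier above the reactant at its lowest located minimum, in electronic energy at B3LYP/6-31G(d)//B3LYP-D3(BJ)/def2-SVP in the gas phase. The second single point yields a 31.1 kcal/mol barrier above the reactant at its lowest located minimum, in electronic energy at PBE0-D3(BJ)/def2-TZVP//B3LYP-D3(BJ)/def2-SVP in the gas phase. The third comes to a 35.0 kcal/mol barrier above the reactant at its lowest located minimum, in electronic energy at ωB97X-D/def2-TZVP//B3LYP-D3(BJ)/def2-SVP in the gas phase.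

Now the reaction energies, from `C=COCC(=C)c1ccc(OC)cc1` to `C=C(CCC=O)c1ccc(OC)cc1`. The step comes with a reaction energy of -16.1 kcal/mol between the reactant and the product, each at its lowest located minimum, in electronic energy at B3LYP-D3(BJ)/def2-SVP in the gas phase. The first single point gives a reaction energy of -17.0 kcal/mol between the reactant and the product, each at its lowest located minimum, in electronic energy at B3LYP/6-31G(d)//B3LYP-D3(BJ)/def2-SVP in the gas phase. The second yields a reaction energy of -17.7 kcal/mol between the reactant and the product, each at its lowest located minimum, in electronic energy at PBE0-D3(BJ)/def2-TZVP//B3LYP-D3(BJ)/def2-SVP in the gas phase. The third comes to a reaction energy of -18.6 kcal/mol between the reactant and the product, each at its lowest located minimum, in electronic energy at ωB97X-D/def2-TZVP//B3LYP-D3(BJ)/def2-SVP in the gas phase.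

Now the shifts of the barrier, in the same order. For the first single point, set against B3LYP-D3(BJ)/def2-SVP, B3LYP/6-31G(d)//B3LYP-D3(BJ)/def2-SVP moves the barrier, counted from the reactant at its lowest located minimum, by 0.8 kcal/mol: the two values count as about the same; both barriers are in electronic energy in the gas phase. For the second, set against B3LYP-D3(BJ)/def2-SVP, PBE0-D3(BJ)/def2-TZVP//B3LYP-D3(BJ)/def2-SVP raises the barrier, counted from the reactant at its lowest located minimum, by 1.6 kcal/mol; both barriers are in electronic energy in the gas phase. For the third, set against B3LYP-D3(BJ)/def2-SVP, ωB97X-D/def2-TZVP//B3LYP-D3(BJ)/def2-SVP raises the barrier, counted from the reactant at its lowest located minimum, by 5.5 kcal/mol; both barriers are in electronic energy in the gas phase.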